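I start with what the forecaster could see. It had the two structures, the list of bonds that change, the level and the medium. It had no number of any kind. I will keep that line clear.

The reactant is `C/[C:9](N)=[N:5]\[C:4](N)=[C:6]=N`. The product is `[H]/N=[C:6]1/[C:4](N)=[N:5][C:9]1(C)N`. I read the chain. C9 carries a methyl group and an amino group. C9 is joined to N5, N5 to C4, and C4 to C6. C4 carries an amino group too. C6 is the middle carbon of a cumulated unit that ends in nitrogen. In the product C9 is joined to C6, so a ring of four atoms closes. C9-C6 forms. C9-N5 drops to a single bond. C4-N5 rises to a double bond. C4-C6 drops to a single bond. C6 keeps its double bond to the outer nitrogen, now outside the ring.

Now the forecast. The forecaster reasoned that this is a four-electron electrocyclic closure along that chain. It reasoned that the twisting motion of such a closure would be awkward with a linear cumulated end. It expected the small ring to be costly to build, and it expected both features to push the barrier up. The forecaster thought the amino groups on C9 and C4 would soften this. The forecaster judged that the cumulated unit should take a new bond at C6 with some ease. The forecaster concluded that the barrier should be high for a ring closure of this family, yet short of the hardest cases. On the geometry, the forecaster argued that the transition state should lean toward the product, and it reasoned that the forming bond should still be long. The two pulls were expected to balance, so the guess for the position was central.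

Now I ask the calculation. What does the saddle point look like? The reacting atoms form a ring of four atoms there, and the path has a single stage. The vibrational analysis gives a single imaginary frequency of 276i cm-1. For the new bond the calculation gives C9-C6 measuring 2.36 Å at the transition state, against C9-C6 measuring 1.57 Å at the product end of the path.

How far have the bonds moved? One convention before I go on: charges are IAO charges and bond orders are Wiberg bond orders in the IAO basis, at B3LYP-D3(BJ)/def2-SVP. The calculation gives a C9-C6 bond order of 0.30 at the transition state, and C9-C6 has made 29% of its change in bond order. Around the ring it finds a C4-C6 bond order of 1.13, a C4-N5 bond order of 1.46 and a C9-N5 bond order of 1.26.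

Where does the charge sit? On one end of the new bond the calculation puts 0.06 e on C6 at the reactant end of the path and -0.15 e on C6 at the transition state. On the other end it puts 0.27 e on C9 at the reactant end of the path and 0.27 e on C9 at the transition state.

Now I need the energies. The convention: what follows is electronic energy at ωB97M-V/def2-TZVP on geometries from B3LYP-D3(BJ)/def2-SVP in the gas phase wherever nothing else is named, with each barrier counted from the minimum at the reactant end of the path. For the climb, on this one geometry the barrier in electronic energy above the minimum at the reactant end of the path in the gas phase comes to 16.1 kcal/mol at B3LYP-D3(BJ)/def2-SVP, 19.3 kcal/mol at M06-2X/def2-TZVP and 16.5 kcal/mol at ωB97M-V/def2-TZVP. Across the whole step the calculation gives a reaction energy of -12.5 kcal/mol in electronic energy between the minima at the two ends of the path at ωB97M-V/def2-TZVP//B3LYP-D3(BJ)/def2-SVP in the gas phase.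

Now the verdicts, item by item. On the height of the climb: the blind forecast of 36.0 kcal/mol for the barrier in electronic energy above the minimum at the reactant end of the path at ωB97M-V/def2-TZVP//B3LYP-D3(BJ)/def2-SVP in the gas phase came out 19.5 kcal/mol too high. On the length of the new bond: the blind forecast of 2.05 Å for C9-C6 at the transition state came out 0.31 Å too short. On the place of the saddle point along the path: the blind forecast that the transition state would be central does not hold: this is an early transition state.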